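The bonds to be made and broken are read off the atom labels of the reaction as drawn: `C[S:7]C(F)(F)F.C[C:2](=[O:1])[O:8][OH:3]>>C[S@@:7](C(F)(F)F)=[O:3].C[C:2]([OH:1])=[O:8]`. As drawn, from left to right, this step is an oxidation of a sulfide or thiophene at sulfur by a peracid. Both molecules on the left are neutral. The sulfide is methyl trifluoromethyl sulfide: S7 carries two single bonds to carbon, one to a methyl group and one to a trifluoromethyl group, and it has no bond to oxygen. The peracid is peracetic acid, and its reacting atoms form an unbranched chain running O1, C2, O8, O3, H3. In that chain O1 is doubly bonded to C2, O8 is singly bonded to both C2 and O3, and O3 carries H3. C2 also bears a methyl group, and O1 bears no hydrogen.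

Two bonds form: S7-O3 joins the sulfide's sulfur to the terminal oxygen of the peroxide link, and H3-O1 gives the carbonyl oxygen of the peracid a hydrogen. Two bonds break: O3-O8, the peroxide link itself, and O3-H3. Both of the bonds that O3 holds on the left are therefore lost, and S7 becomes its one partner. Within the acid part, C2-O1 drops to a single bond and O8-C2 rises to a double bond. The methyl group on C2 and the two carbon groups on S7 keep their bonds. What is new on the right is a sulfoxide, in which S7 bears O3 as a drawn double bond and has a defined configuration, and acetic acid, in which O1 bears the former H3 and O8 is the carbonyl oxygen.

Electronic energies in the gas phase, barriers from the separated molecules; both levels on geometries from B3LYP-D3(BJ)/def2-SVP. Between B3LYP-D3(BJ)/def2-SVP and ωB97M-V/def2-TZVP this step's barrier moves by +9.8 kcal/mol: from 13.3 kcal/mol to 23.1 kcal/mol. Eight of ten of the 56 steps of its class computed alike show a move between +9.7 kcal/mol and +12.2 kcal/mol, with a median of +10.6 kcal/mol: this step lies inside that span. For a next step of this class computed alike: add the class's median to the barrier at B3LYP-D3(BJ)/def2-SVP and allow for 1.6 kcal/mol: so near the sum came to the barrier at ωB97M-V/def2-TZVP in eight of ten or more of these steps. For this step too the sum came within the allowance: 23.9 kcal/mol, 0.8 kcal/mol from its barrier at ωB97M-V/def2-TZVP.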